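`Fc1cccc([C@H:1]2[CH2:3][C:5](C(F)(F)F)=[N:7]2)c1`

C3-C1 is the bond that breaks in `Fc1cccc([C@H:1]2[CH2:3][C:5](C(F)(F)F)=[N:7]2)c1>>Fc1cccc(/[CH:1]=[N:7]/[C:5](C(F)(F)F)=[CH2:3])c1`. Comparing the two drawn structures atom by atom, C5-N7 drops to a single bond, C3-C5 rises to a double bond and N7-C1 rises to a double bond. The reactant has a four-membered ring with one nitrogen in it, and the product has no such ring. In the reactant, C1 is joined to C3, to N7, to the fluorophenyl group and to one hydrogen. C3 is joined to C1 and to C5 and carries two hydrogens. C5 is joined to C3, carries the trifluoromethyl group and holds the double bond to N7. The fluorine on the phenyl ring stands meta to C1. In the product, an open chain runs from the fluorophenyl group through C1, N7 and C5 to C3, a terminal methylene, and the trifluoromethyl group stands on C5 in both structures. C1 keeps its one hydrogen and C3 its two, so no hydrogen moves in the drawing. The stereocentre drawn at C1 in the reactant is absent from the product. Reactant and product are isomers, as a count of atoms on each side shows.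

The step drawn here, read from left to right, is a four-electron ring opening of a 1-azetine.

Throughout, unless something else is named, an energy here is an electronic energy at B3LYP-D3(BJ)/def2-SVP in the gas phase, and a barrier is counted from the minimum at the reactant end of the path. For the bonds, bond orders are Wiberg bond orders in the IAO basis.

The atoms to look at are C1 and C3, the pair joined by the bond that breaks. 27% into the stretch of the path in which the bonds change, the electronic energy at B3LYP-D3(BJ)/def2-SVP in the gas phase stands at 24.0 kcal/mol above the minimum at the reactant end of the path; C3-C1 is 1.99 Å long (bond order 0.72).

Where does the transition state lie? The transition state comes at 38% of the stretch of the path in which the bonds change. How high is the saddle point? The calculation gives a barrier of 26.2 kcal/mol in electronic energy above the minimum at the reactant end of the path at B3LYP-D3(BJ)/def2-SVP in the gas phase. Beside it stands a barrier of 30.4 kcal/mol in electronic energy above the minimum at the reactant end of the path at ωB97M-V/def2-TZVP//B3LYP-D3(BJ)/def2-SVP in the gas phase. How far has the bond change come at the transition state? Judged by how far the bond change has come at the transition state, 44% (under 40% early, over 60% late), the transition state is central; the per cent of the stretch says where it lies on the way, which is another measure.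

The next bond to ask about is C3-C1 again. Where on the stretch does C3-C1 reach the middle of its change? C3-C1 reaches half of its change at 41% of the stretch of the path in which the bonds change. Over the whole path, along the path the bonds change in one stage.

C1 and C3 remain the atoms to look at. 74% into the stretch of the path in which the bonds change, the electronic energy at B3LYP-D3(BJ)/def2-SVP in the gas phase stands at 12.3 kcal/mol above the minimum at the reactant end of the path; C3-C1 is 2.40 Å long (bond order 0.17).

The point at 74% of that stretch is not the path's end: its energy stands 26.3 kcal/mol above the minimum at the product end of the path. The step carries a reaction energy of -14.0 kcal/mol in electronic energy between the minima at the two ends of the path at B3LYP-D3(BJ)/def2-SVP in the gas phase.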